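`CC(=O)[C:4]#[N+:8][O-:3].C=CCN1C(=O)[CH:2]=[CH:7]C1=O`

Take nothing on trust, and begin with what is drawn. Five atoms make up the ring in which the bonds change at the transition state: C4, N8 and O3 from one molecule, C2 and C7 from the other. Written out, the reaction runs `CC(=O)[C:4]#[N+:8][O-:3].C=CCN1C(=O)[CH:2]=[CH:7]C1=O>>C=CCN1C(=O)[C@H:2]2[C:4](C(C)=O)=[N:8][O:3][C@H:7]2C1=O`.

As drawn, from left to right, this step is a 1,3-dipolar cycloaddition of a nitrile oxide to an alkene.

Check each side against the drawing. In `CC(=O)[C:4]#[N+:8][O-:3]`, C4 carries an acetyl group and is joined by a triple bond to N8, which bears the positive charge; O3, attached to N8, bears the negative one. In `C=CCN1C(=O)[CH:2]=[CH:7]C1=O`, C2 and C7 share a double bond, each of them is attached to a carbonyl carbon, and the ring nitrogen carries an allyl group. In `C=CCN1C(=O)[C@H:2]2[C:4](C(C)=O)=[N:8][O:3][C@H:7]2C1=O`, C4 is bonded to C2 and O3 is bonded to C7, so a new ring closes through C4, N8, O3, C7 and C2. That ring shares C2 and C7 with the ring of the second molecule. Two bonds form, C4-C2 and O3-C7. C2-C7 drops to a single bond. C4-N8 is drawn triple on the left and double on the right. The double bond of the allyl group is drawn alike on both sides.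

Distances and energies lie beyond a drawing; for those the calculation must speak. Two conventions apply from here on. In this text energies are given in electronic energy at B3LYP-D3(BJ)/def2-SVP in the gas phase and a barrier is counted from the complex of the two partners, unless something else is named. Likewise, by bond order is meant the Wiberg bond order in the IAO basis, by charge the IAO charge.

How far apart do C4 and C2 stand, and O3 and C7, on the way up? 23% into the stretch of the path in which the bonds change, the electronic energy at B3LYP-D3(BJ)/def2-SVP in the gas phase stands at 12.1 kcal/mol above the complex of the two partners; C4-C2 is 2.35 Å long (bond order 0.16), O3-C7 is 2.43 Å long (0.12).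

Where does the transition state lie? The transition state is reached at 38% of the stretch of the path in which the bonds change.

How high does the path stand there? The calculation puts it at a barrier of 13.9 kcal/mol above the complex of the two partners, in electronic energy at B3LYP-D3(BJ)/def2-SVP in the gas phase. A second method returns a barrier of 16.6 kcal/mol above the complex of the two partners, in electronic energy at ωB97M-V/def2-TZVP//B3LYP-D3(BJ)/def2-SVP in the gas phase.

Is that saddle point early or late? Early or late is judged here by the bond orders: on average the two forming bonds have come 28% of their way at the transition state (early under 40%, late over 60%), which makes it early; the place on the way, in per cent of the stretch, is a second measure.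

Along the path the bonds change in one stage.

What lengths do C4-C2 and O3-C7 have toward the close of the stretch? 98% into the stretch of the path in which the bonds change, the electronic energy at B3LYP-D3(BJ)/def2-SVP in the gas phase stands at 24.0 kcal/mol below the complex of the two partners; C4-C2 is 1.57 Å long (bond order 0.94), O3-C7 is 1.59 Å long (0.83).

From the point at 98% of that stretch the energy has 6.1 kcal/mol yet to fall to the minimum at the product end of the path. The step has a reaction energy that comes to -30.1 kcal/mol between the minima at the two ends of the path, in electronic energy at B3LYP-D3(BJ)/def2-SVP in the gas phase. This step's reaction energy is better taken from ωB97M-V/def2-TZVP, which on the same geometries gives -39.2 kcal/mol.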